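Start with what you can read off the drawing, and keep your eye on the left-hand side of this scheme: `Cl[C:9]1=[C:1](c2ccccn2)[C@H:2]2CC[C@@H:7]1[C:6]2=[O:3]>>[O+:3]#[C-:6].Cl[C:9]1=[CH:7]CC[CH:2]=[C:1]1c1ccccn1`. What does C6 carry? It carries O3, as a ketone, and it is bonded to two ring carbons, C2 and C7. Now move one atom out. C2 is bonded to C1, and C1 bears the pyridine ring, attached through the ring carbon next to nitrogen. C7 is bonded to C9, and C9 bears the chlorine. C1 and C9 are joined by a double bond, and a chain of two methylene groups links C2 and C7.

Which bonds have to go? C7-C6 and C2-C6 break, and C6 leaves with O3 as carbon monoxide. What stays behind? A ring with six members, carrying the chlorine and the pyridine ring on neighbouring carbons. Does the pyridine ring change? As drawn, its own bonds stay as they are, and the chlorine stays on C9. On the right of the arrow, C7-C9 rises to a double bond, C1-C2 rises to a double bond and C6-O3 rises to a triple bond, while C9-C1 drops to a single bond. As drawn, from left to right, this step is a cheletropic loss of carbon monoxide from a cyclic ketone to a diene.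

You need two conventions for what comes next. Unless something else is named, barriers are counted from the minimum at the reactant end of the path and given in electronic energy, in the gas phase, at B3LYP-D3(BJ)/def2-SVP. By bond order is meant the Wiberg bond order in the IAO basis.

Watch C6 and its two neighbours, C7 and C2, as you walk along the path. 25% into the stretch of the path in which the bonds change, the electronic energy at B3LYP-D3(BJ)/def2-SVP in the gas phase stands at 24.4 kcal/mol above the minimum at the reactant end of the path; C7-C6 is 1.96 Å long (bond order 0.62), C2-C6 is 1.69 Å long (0.81).

Where does the transition state lie? The transition state lies at 53% of the stretch of the path in which the bonds change. How high does it stand? The climb to it comes to a barrier of 36.7 kcal/mol above the minimum at the reactant end of the path, in electronic energy at B3LYP-D3(BJ)/def2-SVP in the gas phase. Beside it, put a barrier of 39.3 kcal/mol above the minimum at the reactant end of the path, in electronic energy at ωB97M-V/def2-TZVP//B3LYP-D3(BJ)/def2-SVP in the gas phase. How far have the two breaking bonds come at that point? Early or late is judged here by the bond orders: on average the two breaking bonds have come 59% of their way at the transition state (early under 40%, late over 60%), which makes it central; the place on the way, in per cent of the stretch, is a second measure. The path has a single stage.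

Go on along the path and look again at C7-C6 and C2-C6. 75% into the stretch of the path in which the bonds change, the electronic energy at B3LYP-D3(BJ)/def2-SVP in the gas phase stands at 31.0 kcal/mol above the minimum at the reactant end of the path; C7-C6 is 2.45 Å long (bond order 0.13), C2-C6 is 2.30 Å long (0.17). The point at 75% of that stretch is not the path's end: its energy stands 20.4 kcal/mol above the minimum at the product end of the path. The step as a whole comes with a reaction energy of 10.6 kcal/mol between the minima at the two ends of the path, in electronic energy at B3LYP-D3(BJ)/def2-SVP in the gas phase.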